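The ring in which the bonds change, at the saddle point, has six atoms, and it comes from this reaction: `NC(=O)[CH2:5][CH2:7][CH2:3][OH:6]>>[O:6]=[CH2:3].[H][H].NC(=O)[CH:5]=[CH2:7]`. The steps classed with this one are steps that start from one molecule, taken from two public data sets and computed anew; they share one pattern of bonds with it: a hydrogen-hydrogen bond forms, a carbon-carbon bond breaks, a carbon-hydrogen bond breaks, a hydrogen-oxygen bond breaks, a carbon-carbon single bond becomes a double bond and a carbon-oxygen single bond becomes a double bond. The class takes in which changing bonds share an atom and leaves out all else in a structure; in size the members go up to 8 non-hydrogen atoms.

The one starting molecule is an open-chain hydroxy amide: a primary amide whose carbonyl carbon carries a chain of three methylene carbons, and the chain ends in a hydroxyl group. Counting out from the amide, the chain runs C5, C7, C3 and then O6. C5 stands next to the carbonyl carbon and bears two hydrogens, one of them H5. C7 is the middle methylene, with two hydrogens and no other group. C3 bears two hydrogens and O6, and O6 bears H6 as its one hydrogen. At the saddle point the ring of reacting atoms is made up of C5, C7, C3, O6, H6 and H5. C7-C3 breaks, and that cuts the chain in two: C5 and C7 stay on the amide, and C3 stays with the oxygen. O6-H6 breaks and C5-H5 breaks, and H5-H6 is the new bond between the two hydrogens. Three molecules result: hydrogen; formaldehyde, in which C3 bears its two hydrogens and a double bond to O6; and acrylamide, in which C5 bears the amide carbon, one hydrogen and a double bond to C7, now a methylene end.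

The two barriers told here count from the minimum at the reactant end of the path; in this class one molecule passes through the saddle point; all at B3LYP-D3(BJ)/def2-SVP, geometries and harmonic frequencies too, as an ideal gas at 298.15 K and 1 atm. From electronic to Gibbs free energy a barrier adds three changes: zero-point energy, thermal enthalpy, and entropy times minus the temperature. This step's barrier is 81.8 kcal/mol in electronic energy and 74.8 kcal/mol in free energy: a correction of -7.0 kcal/mol. Four in five of 41 counted steps of the class show a correction from -8.7 kcal/mol to -5.5 kcal/mol, median -7.5 kcal/mol; this step's correction lies inside that range. A margin of 2.0 kcal/mol around the electronic barrier less 7.5 kcal/mol took in at least four in five of these steps: keep it for a further step. The rule's answer for this step is 74.3 kcal/mol, the calculated barrier 74.8 kcal/mol; they part by 0.5 kcal/mol: inside the margin. On the same geometries the more reliable ωB97M-V/def2-TZVP gives this step an electronic barrier of 90.7 kcal/mol.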